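What does this step do to its atoms, bond by bond, and how high is its barrier?

Start with the groups that sit on the reacting atoms in the drawing: `CC(=O)N(C)[C:2](=[CH2:6])[N-:1][N+:8]#[C:7]c1ccccc1>>CC(=O)N(C)[C:2]1=[N:1][N:8]=[C:7](c2ccccc2)[CH2:6]1`. As drawn, from left to right, this step is a 1,5-electrocyclisation of an N-vinyl nitrile imine.

Let us go along the reactant from its open end. C6 is a methylene end, bearing two hydrogens and double-bonded to C2. C2 bears no hydrogen; besides C6 and N1, its remaining neighbour is an amide nitrogen that carries a methyl group and an acetyl group. That nitrogen stands outside the reacting chain. N1 bears the formal negative charge and has only C2 and N8 as neighbours. N8 bears the formal positive charge and is triple-bonded to C7. C7 carries the phenyl ring, the one substituent at that end of the chain. The five reacting atoms are therefore joined in an open chain, with C6 at one terminus and C7 at the other.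

Now the changes, taken one bond at a time. C7-C6 forms, a new carbon-carbon bond between the two termini. C2-C6 drops to a single bond. N1-C2 rises to a double bond. C7-N8 drops from the triple bond as drawn to a double bond.

The product holds a new five-membered ring of three carbons and two nitrogens, and it bears no formal charges. N1 and N8 are now neutral, C6 keeps its two hydrogens, C2 keeps the amide nitrogen, and C7 keeps the phenyl ring.

Gas phase, electronic energies, barriers from the reactant at its lowest located minimum; the geometries come from B3LYP-D3(BJ)/def2-SVP. 16.9 kcal/mol at B3LYP-D3(BJ)/def2-SVP, 15.5 kcal/mol at B3LYP-D3(BJ)/def2-TZVP: this step's barrier moves by -1.4 kcal/mol between the two. For that change the class's median is -1.2 kcal/mol over 100 steps computed alike; eight of ten lie between -1.5 kcal/mol and -0.8 kcal/mol; this step lies inside that span. For a next step of this class computed alike: add the class's median to the barrier at B3LYP-D3(BJ)/def2-SVP and allow for 0.4 kcal/mol: in eight of ten or more of these steps the sum lay that near the barrier at B3LYP-D3(BJ)/def2-TZVP. This step's own sum, 15.7 kcal/mol, misses its barrier at B3LYP-D3(BJ)/def2-TZVP by 0.2 kcal/mol: within the allowance; with nothing added the two barriers lie 1.4 kcal/mol apart; this step is itself among the 100 steps counted.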